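The bonds to be made and broken are read from the labelled reaction `C/[N:4]=[C:2](\C)[CH-:8][N+:3]#[C:6]C(F)F>>C[n:4]1[c:2](C)[cH:8][n:3][c:6]1C(F)F`. As drawn, from left to right, this step is a ring closure of a C-imidoyl nitrile ylide to an imidazole. One bond forms, C6-N4, and no bond breaks. The reactant is an open chain of five atoms in the sequence N4, C2, C8, N3, C6. N4 is doubly bonded to C2, C2 singly bonded to C8, C8 singly bonded to N3, and N3 triply bonded to C6. The formal charges lie on adjacent atoms: minus on C8, which carries one hydrogen, and plus on N3. The ends of the chain, N4 and C6, are the reacting atoms. N4 bears a methyl group, C6 bears a difluoromethyl group, and C2 bears a second methyl group. The product is an uncharged five-membered ring that holds two nitrogen atoms, N3 and N4, with C6 between them. In the product N4 is bonded to C2, C6 and its methyl group, and C6 is bonded to N3, N4 and the difluoromethyl group. Written with localised bonds, C2-N4 drops to a single bond, C8-C2 rises to a double bond, and C6-N3 drops to a double bond. One set of geometries, optimised at B3LYP-D3(BJ)/def2-SVP, serves both levels; the comparison is of electronic energies in the gas phase; by reaction energy is meant the difference between the reactant and the product, each at its lowest located minimum. This step's reaction energy is -65.1 kcal/mol at B3LYP/def2-SVP and -66.5 kcal/mol at B3LYP-D3(BJ)/def2-SVP; that is a shift of -1.4 kcal/mol. For this class (43 counted steps), the same change of level shifts the reaction energy by -2.1 kcal/mol in the median, by -2.8 kcal/mol to -0.8 kcal/mol in eight of ten; this step, one of those counted, lies inside that span. For a further step of this class, the estimate of the reaction energy at B3LYP-D3(BJ)/def2-SVP is the value at B3LYP/def2-SVP less 2.1 kcal/mol, with a margin of 1.3 kcal/mol, that span's farthest reach from its median; the margin is on the shift between the two levels alone, not on how accurate either level is. Applied to this step, the rule turns -65.1 kcal/mol into -67.2 kcal/mol (less 2.1 kcal/mol); at B3LYP-D3(BJ)/def2-SVP the calculation gives -66.5 kcal/mol; 0.7 kcal/mol apart, inside the margin.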